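The forecaster saw the structures, the bonds that change, the level and the medium. It saw no number of the calculation. I start from the same place, with the drawing.

Here is the step: `CC(C)(C)c1cc[n:6][c:2]([N:9]=[N+:3]=[N-:7])c1>>CC(C)(C)c1cc[n:6]2[c:2](c1)[n:9][n:3][n:7]2`.

The step drawn here, read from left to right, is an azide-tetrazole ring closure.

I read the left side first. There is a six-membered ring with one ring nitrogen, N6. A tert-butyl group stands on the ring carbon across from N6. C2 is the ring carbon bonded to N6, and C2 carries a chain of three nitrogens: N9, then N3, then N7. N7 is the free end of that chain.

Now the right side. The free end has bonded to the ring nitrogen. The new bond is N6-N7. The chain runs from C2 back to N6, so a ring closes. The product has a ring of five atoms fused to the ring of six. In the drawing one bond forms and none breaks. C2-N9 and N3-N7 change only in order. Their bond orders can speak for them.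

Next I retell the forecaster's reasoning in short form. The forecaster reasoned that the cost would lie mainly in bending the azide. It thought the chain would also have to rotate toward N6. The forecaster argued that the growing ring would pay back part of that cost. The forecaster expected the reaction to be moderately exergonic. It reasoned that the transition state should therefore come well before the product geometry. It guessed an early transition state. The forecaster pictured N6-N7 there as clearly longer than a single bond. It guessed a value for that distance and a value for the barrier.

Now I turn to the calculation. I need the energy scale first. The level is ωB97M-V/def2-TZVP//B3LYP-D3(BJ)/def2-SVP in the gas phase and the energies are given in free energy (low modes after Grimme, 1 atm), unless something else is named; a barrier is counted from the minimum at the reactant end of the path.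

I take the surrounding medium before the height itself.

Going from the gas phase to a conductor-like polarizable continuum model of toluene at B3LYP-D3(BJ)/def2-SVP, in electronic energy, moves the barrier, counted from the reactant at its lowest located minimum, by 0.8 kcal/mol, which counts as about the same.

Going from the gas phase to the SMD (solvation model based on density) continuum model of toluene at B3LYP-D3(BJ)/def2-SVP, in electronic energy, lowers the barrier, counted from the reactant at its lowest located minimum, by 1.5 kcal/mol.

Going from the gas phase to a conductor-like polarizable continuum model of acetonitrile at B3LYP-D3(BJ)/def2-SVP, in electronic energy, lowers the barrier, counted from the reactant at its lowest located minimum, by 1.6 kcal/mol.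

Going from the gas phase to the SMD (solvation model based on density) continuum model of acetonitrile at B3LYP-D3(BJ)/def2-SVP, in electronic energy, lowers the barrier, counted from the reactant at its lowest located minimum, by 2.4 kcal/mol.

How high is the climb itself? Keeping the structures of the saddle point and of the minima on both sides as B3LYP-D3(BJ)/def2-SVP gave them, the barrier in free energy (low modes after Grimme, 1 atm) above the minimum at the reactant end of the path in the gas phase is 20.8 kcal/mol at B3LYP-D3(BJ)/def2-SVP, 18.1 kcal/mol at B3LYP-D3(BJ)/6-31G(d), 21.5 kcal/mol at M06-2X/6-31G(d), 21.2 kcal/mol at ωB97X-D/6-311+G(d,p) and 20.4 kcal/mol at ωB97M-V/def2-TZVP.

The blind forecast of 22.0 kcal/mol for the barrier in free energy (low modes after Grimme, 1 atm) above the minimum at the reactant end of the path at ωB97M-V/def2-TZVP//B3LYP-D3(BJ)/def2-SVP in the gas phase came out 1.6 kcal/mol too high, which counts as a hit.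

The ring closure as a whole comes with a -1.9 kcal/mol reaction energy in free energy (low modes after Grimme, 1 atm) between the minima at the two ends of the path at ωB97M-V/def2-TZVP//B3LYP-D3(BJ)/def2-SVP in the gas phase.

Now I go to the geometry, and to the one bond that forms. The path ends with N6-N7 measuring 1.35 Å at the product end of the path. The saddle point has N6-N7 measuring 1.98 Å at the transition state.

The forecast of 2.00 Å for N6-N7 came out 0.02 Å too long, which counts as a hit.

Now the electrons. The charges are IAO charges and the bond orders are of Wiberg's kind, in the IAO basis, at B3LYP-D3(BJ)/def2-SVP.

The new bond joins two atoms. I take each of them at two points of the path. For the ring nitrogen I find -0.32 e on N6 at the reactant end of the path and -0.18 e on N6 at the transition state. For the free end of the chain I find -0.14 e on N7 at the reactant end of the path and -0.08 e on N7 at the transition state.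

What about the course of the bond changes? Along the path the bonds change in one stage.

How far has each bond come at the top? The new link shows a bond order of 0.45 for N6-N7 at the transition state. Beside it stand a bond order of 1.17 for C2-N9 and a bond order of 2.08 for N3-N7.

N6-N7 has covered 37% of the way to its product bond order.

The blind forecast that the transition state would be early holds: the saddle point is early.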